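Take the reaction as drawn, and read off the groups at and next to its reacting atoms: `CC(=O)[C:8](C)=[N+:7]=[N-:2].c1coc([C:9]#[N:1])n1>>CC(=O)[C@:8]1(C)[N:7]=[N:2][N:1]=[C:9]1c1ncco1`. The step drawn here, read from left to right, is a 1,3-dipolar cycloaddition of a diazo compound to a nitrile.

What sits on C8, the carbon of the diazo compound? You find a methyl group and an acetyl group, with the ketone carbonyl carbon joined straight to C8, and you find no hydrogen there. C8 is double-bonded to N7, which carries the formal plus charge, and N7 is double-bonded to the end nitrogen N2, which carries the formal minus charge.

Now the nitrile. Its carbon C9 is triple-bonded to N1 and has one other neighbour: a carbon of an oxazole ring, the ring carbon that stands between the ring oxygen and the ring nitrogen. That oxazole ring has five members, and you can leave it aside when you count the bonds that change, as none of them lies in it.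

Which bonds change, then? Two bonds form. C8-C9 forms, joining the carbon of the diazo compound to the nitrile carbon. N2-N1 forms, joining the end nitrogen to the nitrile nitrogen. And the old bonds? C8-N7 drops to a single bond, and C9-N1 drops to a double bond. Between N7 and N2 you see a double bond drawn on both sides of the arrow.

What is new in the product? It has a five-membered ring of C8, N7, N2, N1 and C9, drawn with no formal charges. C8 now bears four different groups: the methyl group, the acetyl group, N7 and C9. C9 bears the oxazole ring.

Both barriers count from the separated molecules, at B3LYP-D3(BJ)/def2-SVP, with geometries and harmonic frequencies of that level, as ideal gases at 298.15 K and 1 atm each; in this class two molecules meet at the saddle point. The Gibbs free energy of activation is the electronic barrier plus the changes in zero-point energy and thermal enthalpy, plus the entropy term, which is minus the temperature times the change in entropy. A correction of +14.1 kcal/mol leads from 16.5 kcal/mol in electronic energy to 30.6 kcal/mol in free energy. The entropy term alone comes to +13.8 kcal/mol: at the saddle point two molecules move as one unit, and free motion has turned into vibration. Over 47 counted reactions of the class: a median of +13.9 kcal/mol, +12.7 kcal/mol to +14.6 kcal/mol for four in five; here it lies inside that range. Among these reactions a correction of +13.9 kcal/mol brought the electronic barrier to the one in free energy, within a margin of 1.2 kcal/mol, in at least four cases in five. Here: 30.4 kcal/mol by the sum, 30.6 kcal/mol by the calculation: 0.2 kcal/mol apart, inside the margin.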